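`Cc1[nH]c(C)[c:2]([C@@H:7]2[CH2:3][CH2:1][C@@H:8]([c:6]3ccc(Cl)cc3)[CH2:4][CH2:5]2)c(=O)c1Cl`

Beside the moving ring sit a pyridone, joined through C2 to C7, and a chlorophenyl group, joined through C6 to C8. C2 lies between the carbonyl carbon and a ring carbon bearing a methyl group; the pyridone also carries a second methyl group, a chlorine and a hydrogen on its nitrogen. On the phenyl ring, the chlorine stands opposite C6.

`Cc1[nH]c(C)[c:2]([C@@H:7]2[CH2:3][CH2:1][C@@H:8]([c:6]3ccc(Cl)cc3)[CH2:4][CH2:5]2)c(=O)c1Cl`

The part that folds is the ring C7-C5-C4-C8-C1-C3, with C7 and C8 facing each other across it. No bond forms or breaks: this is a cyclohexane ring passing out of its chair. The pyridone and the chlorophenyl group ride on this ring as it folds. The energies and geometries stem from OrbMol v2, which is a neural network potential. Where do the groups point at the start, what shape does the ring reach, and how far does its pucker travel? C2 on C7 is equatorial and C6 on C8 is equatorial in the starting chair. The ring starts as a chair and finishes as a boat-like form. The total pucker of the ring moves from 0.58 Å through 0.59 Å at the top of the barrier to 0.71 Å. The potential mimics ωB97M-V/def2-TZVPD. What does the fold cost in energy, and where does the boat-like form sit against the chair? Barriers start from the first minimum, as gas-phase electronic energy. The profile opens with a climb of 9.1 kcal/mol to the saddle point. The barrier rests on a single starting conformer. The end lies 7.7 kcal/mol above the start. The boat-like form then faces a barrier of 1.4 kcal/mol for the way back. The opposite chair lies beyond this step and was not computed.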